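Reading this as a synthetic chemist, I begin with the drawing: `c1cc(OCCc2ccccc2)c2c(c1)[C@@H](NC[C:5]#[CH:2])CC2.c1(C[N:8]=[N+:3]=[N-:7])ccc(cc1)F>>c1ccc(CCOc2c3c(ccc2)[C@H](CC3)NC[c:5]2[n:8](Cc3ccc(cc3)F)[n:3][n:7][cH:2]2)cc1`. On the left stands the substrate, a secondary amine with two groups on its nitrogen. One is a propargyl arm. The other is a carbon of the five-membered ring in a bicyclic core, and the benzene ring of that core carries a phenylethyl ether. In the alkyne, C2 is the terminal carbon with its hydrogen, and C5 is the internal carbon bearing the methylene arm. The second reactant is the fluorobenzyl azide, with three nitrogens in a row. N8 bears the benzyl group, N3 is the central nitrogen and N7 is the terminal one. In the product, C2-N7 and C5-N8 are new bonds, and the benzyl group and the amine arm sit on neighbouring ring atoms of the triazole.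

In kind, the step is a cycloaddition of an azide to a terminal alkyne that gives the 1,5-triazole.

The forecaster was given the drawings, the changing bonds, the method and the questions, and no number. The forecaster reasoned that neither partner was strongly activated. It expected the propargylic amine arm to have only a weak effect, and it expected the para-fluorobenzyl group to hardly disturb the azide. The forecaster judged that the main cost would be bending both partners and losing their pi bonding. Contacts between the two partners should be partly lost at the transition state, which would add a little to the barrier. The forecaster expected the large, flexible substrate to keep some contact there. Two substituents placed next to each other should add a slight further cost. The forecaster inferred a single figure for the barrier from these points.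

For the transition state, the forecaster expected the two new bonds to differ in length. The forecaster reasoned that C2-N7 joined an unhindered terminal carbon to an unhindered terminal nitrogen, and it expected that bond to be the shorter one. The forecaster expected C5-N8 to be the longer one because it joined the two substituted centres.

A neural network potential named OrbMol v2 gave the geometries and energies. The potential imitates ωB97M-V/def2-TZVPD. Energies and geometries both carry a correction from a small network taught on similar steps at the potential's target DFT level. For the energies that come next, gas-phase electronic energy is meant, counted from the partners' complex.

The calculation puts this step at an activation barrier of 22.3 kcal/mol. The blind forecast of 24.0 kcal/mol for the barrier proved 1.7 kcal/mol too high. The step as a whole carries a -72.4 kcal/mol reaction energy between the two end minima. The barrier counts from a single conformer and arrangement of the partners, and a lower one may exist.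

Now the bonds themselves. In the finished ring the computed structure has C2-N7 measuring 1.36 Å at the end of the path, beside C5-N8 measuring 1.35 Å at the product end of the path. For the bonding at the transition state, Wiberg bond orders and charges were taken from GFN2-xTB. The two forming bonds show a C2-N7 bond order of 0.28 in the transition state and a C5-N8 bond order of 0.23. The alkyne unit shows a C2-C5 bond order of 2.58, and the azide unit shows an N8-N3 bond order of 1.47 and an N3-N7 bond order of 2.06.

The distances come next. The optimised saddle point has C2-N7 of length 2.12 Å. The guess of 2.10 Å for C2-N7 was 0.02 Å too short. Its other forming bond stands as C5-N8 at 2.18 Å at the transition state. The guess of 2.28 Å for C5-N8 lay 0.10 Å too long.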